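On the board we draw the whole reaction: `c12ccccc1[C@@H](C[C@H]2OC(c1ccccc1)=O)N(C[C:8]#[CH:9])CC#C.COc1ccc(cc1)[N:6]=[N+:5]=[N-:3]>>c1(ccc(OC)cc1)-[n:6]1[cH:9][c:8](CN(CC#C)[C@H]2c3c([C@@H](C2)OC(c2ccccc2)=O)cccc3)[n:3][n:5]1`. Let us read it slowly. The substrate has a tertiary amine nitrogen carrying two propargyl arms and a ring carbon of an indane, and a benzoate ester sits on that same five-membered ring. In the labelled arm, C9 is the terminal alkyne carbon and C8 is the internal one, joined to the methylene group. In the anisyl azide, N6 carries the aromatic ring, N3 is the terminal nitrogen, and N5 stands between them. Two bonds form, C9-N6 and C8-N3, and the drawn product has a five-membered triazole ring on that methylene group. The second propargyl arm is drawn unchanged.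

The drawing shows a cycloaddition of an azide to a terminal alkyne that gives the 1,4-triazole.

How high is this step, and what do the new bonds look like at its saddle point? The forecaster had the drawings, the bonds that change, the method and the questions, but no number. The forecaster judged the alkyne unactivated. The forecaster thought the methoxy group should change the barrier little. It reasoned that the cost of bending azide and alkyne out of their linear shapes should control the barrier. The forecaster pictured the benzoate and indane rings in contact with the anisyl ring. It expected part of that contact to be lost at the transition state, and that loss should raise the barrier. For the two forming bonds, the forecaster expected a small difference in length. It reasoned that N3 could approach C8 closely. It expected C9-N6 to be the longer bond because N6 would have to bend its aryl group away.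

Behind the coordinates and energies stands a neural network potential named OrbMol v2. The potential aims to copy ωB97M-V with def2-TZVPD. Geometries and energies both carry a correction from a small network taught on similar steps at the potential's target DFT level. For our energies, gas-phase electronic energy is meant, measured from the partners' complex.

Let us take the height of the step. We write on the board an activation barrier of 24.8 kcal/mol. The blind guess of 22.0 kcal/mol for the barrier proved 2.8 kcal/mol too low. For the step as a whole we add a -70.7 kcal/mol reaction energy, from the first minimum to the last. In the product the two ring bonds show C9-N6 of length 1.35 Å at the path's product end and a C8-N3 distance of 1.36 Å at the product end of the path. The start is one located arrangement of the partners, in one conformer, which need not be the lowest.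

Now a note on our bond numbers: GFN2-xTB gave both the charges and the Wiberg bond orders. Turning to the saddle point, we read across the alkyne and azide units and find C9-C8 with a bond order of 2.59 at the transition state, N6-N5 with a bond order of 1.45 and N5-N3 with a bond order of 2.07. The two new bonds of the ring appear as C9-N6 with a bond order of 0.24 and C8-N3 with a bond order of 0.26.

Now we put the distances on the board. The bond to the terminal carbon shows C9-N6 measuring 2.15 Å at the transition state. The guess of 2.21 Å for C9-N6 ended up 0.06 Å too long. The bond to the internal carbon shows C8-N3 of length 2.16 Å in the transition state. The guess of 2.13 Å for C8-N3 lay 0.03 Å too short.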